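I begin with what is drawn. The first molecule is the diene `CS/[CH:7]=[CH:3]/[CH:9]=[CH2:5]`. A methylthio group sits on C7, one end of the diene. C5, the other end, is a bare methylene end. C3 and C9 lie between them and carry only hydrogen. The second molecule is the aldehyde `CCOC(=O)C[CH:6]=[O:2]`. C6 is double bonded to O2, and C6 also carries a methylene group leading to the ethyl ester group.

Now the fork. The diene ends can meet the carbonyl in two ways. On the meta pairing, C5-C6 forms and C7-O2 forms, and O2 ends up between C6 and C7 in the ring. One product of this pairing is `CCOC(=O)C[C@H:6]1[CH2:5][CH:9]=[CH:3][C@@H:7](SC)[O:2]1`. On the ortho pairing, C7-C6 forms and C5-O2 forms, and O2 ends up between C6 and C5. One product of that pairing is `CCOC(=O)C[C@H]1OCC=C[C@@H]1SC`. Either way a six-membered ring closes. Each pairing also goes by two names, endo and exo. That makes four paths: endo meta, exo ortho, exo meta and endo ortho.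

From the structures one would expect the sulfur on C7 to enrich the opposite end, C5. The forecaster reasoned that C5 would bond to the electrophilic carbon C6 and that C7 would bond to O2. The forecaster argued that the ortho pairing would run against the polarization of both partners. It also thought that the methylthio group would press on the ester-bearing chain there. The forecaster judged that the exo arrangement would keep that chain away from the diene and should give the slightly lower barrier. The forecaster expected that the barriers would rise from exo meta through endo meta and exo ortho to endo ortho.

Unless something else is named, barriers are counted from the separated molecules and given in electronic energy, in the gas phase, at ωB97M-V/def2-TZVP//B3LYP-D3(BJ)/def2-SVP. The blind forecast that the barriers would rise in the order the exo meta path, the endo meta path, the exo ortho path and the endo ortho path holds as far as the calculation tells them apart: in rising order of the barrier in electronic energy above the separated molecules at ωB97M-V/def2-TZVP//B3LYP-D3(BJ)/def2-SVP in the gas phase: the endo meta path, 17.6 kcal/mol, and the exo meta path, 17.8 kcal/mol, about the same; the exo ortho path, 22.9 kcal/mol, and the endo ortho path, 23.3 kcal/mol, about the same.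

Next I walk the paths one at a time and stop at each saddle point. The bond orders are of Wiberg's kind, in the IAO basis, at B3LYP-D3(BJ)/def2-SVP.

I take the endo meta path. The optimised structure has lengths of 1.90 Å for C5-C6 and 2.26 Å for C7-O2 at the transition state of the endo meta path. On average the two forming bonds stand at 40% of their change in bond order. Of its two new bonds, at the transition state of the endo meta path, C7-O2 is less advanced than C5-C6. I also note that the transition state of the endo meta path is early.

On to the exo ortho path. Here the geometry has lengths of 2.10 Å for C7-C6 and 1.95 Å for C5-O2 at the transition state of the exo ortho path. On average the two forming bonds stand at 44% of their change in bond order. I place this saddle point on the path: the transition state of the exo ortho path is central.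

Now the exo meta path. Its structure has lengths of 1.93 Å for C5-C6 and 2.22 Å for C7-O2 at the transition state of the exo meta path. On average the two forming bonds stand at 40% of their change in bond order. For this pair of new bonds, C5-C6 is further along than C7-O2 at the transition state of the exo meta path. I write down that the transition state of the exo meta path is early.

That leaves the endo ortho path. The calculation has lengths of 2.09 Å for C7-C6 and 1.94 Å for C5-O2 at the transition state of the endo ortho path. On average the two forming bonds stand at 45% of their change in bond order. I record that the transition state of the endo ortho path is central.

Now I set the barriers side by side, starting with the two meta paths. The barrier in electronic energy above the separated molecules at ωB97M-V/def2-TZVP//B3LYP-D3(BJ)/def2-SVP in the gas phase of the exo meta path and that of the endo meta path lie 0.2 kcal/mol apart, which counts as about the same. The endo meta path and the exo meta path lie too close to name a winner.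

I turn to the ortho pairing and measure from the endo meta path. The barrier in electronic energy above the separated molecules at ωB97M-V/def2-TZVP//B3LYP-D3(BJ)/def2-SVP in the gas phase of the exo ortho path lies 5.3 kcal/mol above that of the endo meta path. For the endo arrangement, the barrier in electronic energy above the separated molecules at ωB97M-V/def2-TZVP//B3LYP-D3(BJ)/def2-SVP in the gas phase of the endo ortho path lies 5.7 kcal/mol above that of the endo meta path.

What separates the transition states? I ask how evenly the two new bonds grow on each path. In rising order of the synchronicity at the transition state: the endo meta path, 0.59, and the exo meta path, 0.63, about the same; the exo ortho path, 0.96, and the endo ortho path, 0.98, about the same.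

And what about the products? In rising order of the reaction energy in electronic energy between the separate, relaxed molecules of the two sides at ωB97M-V/def2-TZVP//B3LYP-D3(BJ)/def2-SVP in the gas phase: the exo meta path, -32.3 kcal/mol; the endo ortho path, -29.4 kcal/mol, and the exo ortho path, -29.3 kcal/mol, and the endo meta path, -29.0 kcal/mol, about the same.

I come back to the two meta paths for a closer look. The endo meta path has an 11.7 kcal/mol barrier in electronic energy above the separated molecules at B3LYP-D3(BJ)/def2-SVP in the gas phase on the endo meta path. The exo meta path has a 10.9 kcal/mol barrier in electronic energy above the separated molecules at B3LYP-D3(BJ)/def2-SVP in the gas phase on the exo meta path.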